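I start with what is drawn. The reactant is `[H]/N=[CH:7]\[CH:8]=[C:9](\C)[O:5]C`. C7 is the carbon of an imine; it bears one hydrogen and is joined to C8. C8 bears one hydrogen and is doubly bonded to C9. C9 carries a methyl group and the methoxy oxygen O5. The products are `[H]/N=[CH:7]\[O:5]C` and `C[C:9]#[CH:8]`.

Now the bookkeeping. C7-O5 forms. C8-C7 breaks. C9-O5 breaks. C9-C8 is drawn as a double bond on the left and as a triple bond on the right. The methoxy group moves from C9 to C7, and the two carbons C8 and C9 leave as the alkyne. At the transition state the reacting atoms C7, C8, C9 and O5 form a ring of four atoms. I commit to that picture and move on.

What would one expect from the structures alone? The forecaster reasoned that a lone pair on O5 would reach toward the imine carbon C7 as the opening motion. It thought that the nitrogen would take up the displaced electron density. The forecaster expected C8-C7 to weaken only once the new contact was made. It therefore pictured a single saddle point, but expected the path to run in two stages, with bond formation leading and the cleavages trailing. The forecaster judged that the reactant would give up its conjugation and pay for a triple bond, so it expected an energy cost for the step. From that it inferred that the transition state should be late. The forecaster argued that a four-centre process should be costly by nature, and it thought that the imine and the ether oxygen would give some help. That reasoning led to its guessed barrier.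

Now I walk the path. I need conventions before any number. For the energies: energies are given in electronic energy at B3LYP-D3(BJ)/def2-SVP in the gas phase, unless something else is named, and a barrier is counted from the minimum at the reactant end of the path. For the bonds: charges are IAO charges and bond orders are Wiberg bond orders in the IAO basis.

I stop at a point on the climb and look at the distance between O5 and C7, and at the two bonds that are to go. 25% into the stretch of the path in which the bonds change, the electronic energy at B3LYP-D3(BJ)/def2-SVP in the gas phase stands at 25.6 kcal/mol above the minimum at the reactant end of the path; C7-O5 is 2.24 Å long (bond order 0.04), C8-C7 is 1.52 Å long (0.98), C9-O5 is 1.38 Å long (0.99).

Next question: how high is the top? The path's own summit gives a barrier in electronic energy above the minimum at the reactant end of the path at B3LYP-D3(BJ)/def2-SVP in the gas phase that comes to 89.8 kcal/mol. A second level on the same geometry gives a barrier in electronic energy above the minimum at the reactant end of the path at ωB97M-V/def2-TZVP//B3LYP-D3(BJ)/def2-SVP in the gas phase that comes to 90.6 kcal/mol. On the height, then: the blind forecast of 55.0 kcal/mol for the barrier in electronic energy above the minimum at the reactant end of the path at B3LYP-D3(BJ)/def2-SVP in the gas phase lies 34.8 kcal/mol under the calculated value.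

Where is that top on the path? The transition state lies at 69% of the stretch of the path in which the bonds change. The blind forecast that the transition state would be late does not hold: judged by how far the bond changes have come, the transition state is central.

I take one more point, beyond the summit, and look at the same three bonds again. 75% into the stretch of the path in which the bonds change, the electronic energy at B3LYP-D3(BJ)/def2-SVP in the gas phase stands at 87.4 kcal/mol above the minimum at the reactant end of the path; C7-O5 is 1.53 Å long (bond order 0.76), C8-C7 is 1.83 Å long (0.48), C9-O5 is 2.05 Å long (0.19).

What remains is the sequence. I ask about the two bonds to oxygen, and the calculation finds that along the path C9-O5 and C7-O5 change together. For the pair of the new bond and the carbon-carbon bond, the blind forecast that C7-O5 would change before C8-C7 along the path has the numbers leaning for it: at the point beyond the summit they put C7-O5 ahead, though not by enough on every measure for a firm call. Concerning the shape of the path as a whole, the forecast that the path would run in two stages does not hold: along the path the bonds change in one stage.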